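`[CH3:5][OH:4].CC(C)/[CH:8]=[N:2]/C>>[CH2:5]=[O:4].CC(C)[CH2:8][NH:2]C`

`[CH3:5][OH:4].COC(=O)c1ccc(/[CH:8]=[N:2]/C)cc1>>[CH2:5]=[O:4].COC(=O)c1ccc([CH2:8][NH:2]C)cc1`

The two reactions shown share their class: either one, taken from left to right as drawn, is an uncatalysed transfer of two hydrogens from an alcohol to an imine.

One group separates the two reactions: the group on C8, an isopropyl group in the isopropyl member and a 4-(methoxycarbonyl)phenyl group in the 4-(methoxycarbonyl)phenyl member. The left-hand side of each member holds two molecules: methanol, in which C5 carries H5 and is bonded to O4, and O4 carries H4; and an imine, with a double bond C8-N2 and a methyl group on N2. The right-hand side holds formaldehyde and an amine, in which N2 bears the methyl group, the former H4 and C8. The right-hand side has two bonds that the left-hand side lacks: H5-C8 forms and H4-N2 forms. Two bonds of the left-hand side are gone: H5-C5 breaks and O4-H4 breaks. C5-O4 rises to a double bond, and C8-N2 drops to a single bond. On both sides the changed group is bonded to C8, an atom whose bonds change. In the isopropyl member, C8 is joined to the central carbon of the isopropyl group. In the 4-(methoxycarbonyl)phenyl member, C8 is joined to a carbon of the six-membered phenyl ring. The ester group stands on the ring carbon opposite that one, further off from the atoms whose bonds change.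

What is compared throughout is the electronic reaction energy in the gas phase; reaction energies are ranked with their signs, the more negative being the lower, and not ranked at 1.0 kcal/mol or less apart; a reaction energy is, for both members, the difference between the separate, relaxed molecules of the two sides, left-hand side subtracted from right-hand side; structures are not part of the comparison: reactants and products are those optimised at B3LYP-D3(BJ)/def2-SVP for both levels.

At B3LYP/def2-SVP the isopropyl member shows a reaction energy of 0.5 kcal/mol, the 4-(methoxycarbonyl)phenyl member one of 4.1 kcal/mol; the isopropyl member's reaction energy is the lower of the two, by 3.6 kcal/mol.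

The isopropyl member has a reaction energy of -0.3 kcal/mol at B3LYP-D3(BJ)/def2-SVP, the 4-(methoxycarbonyl)phenyl member one of 2.6 kcal/mol: the isopropyl member is lower in reaction energy by 2.9 kcal/mol.

The 4-(methoxycarbonyl)phenyl member's reaction energy less the isopropyl member's equals the energy of an exchange on paper, in which the 4-(methoxycarbonyl)phenyl member's reaction runs forwards and the isopropyl member's backwards.

The isopropyl member's reaction energy shifts by -0.8 kcal/mol between B3LYP/def2-SVP and B3LYP-D3(BJ)/def2-SVP; the 4-(methoxycarbonyl)phenyl member's shifts by -1.5 kcal/mol; that takes the difference from +3.6 kcal/mol to +2.9 kcal/mol: a change of 0.7 kcal/mol.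

From 154 reactions of this class 166 pairs were formed and counted: a reaction energy shifts by 0.5 kcal/mol in the median, a difference by 0.2 kcal/mol (sizes only); eight in ten differences change by 0.6 kcal/mol at most; for the 115 pairs that can be ranked at B3LYP/def2-SVP, the ranking at B3LYP-D3(BJ)/def2-SVP is the same in 107, reversed in none and too close to call in 8; this pair was itself counted.

If the pair is a new one of this class, take the difference at B3LYP-D3(BJ)/def2-SVP to be its value at B3LYP/def2-SVP: within 0.6 kcal/mol of that value eight times out of ten; of the 115 ranked pairs the ranking survives in 107; the 0.2 kcal/mol of a difference compares with 0.5 kcal/mol for a reaction energy on its own: at least double; the accuracy of either level is not what these counts test.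

The rule, applied to this pair, misses by 0.7 kcal/mol, outside the 0.6 kcal/mol allowed; and the isopropyl member keeps the lower reaction energy from B3LYP/def2-SVP to B3LYP-D3(BJ)/def2-SVP.

How often such an estimate holds was counted on some computed cases of the class; for further cases it may hold less often.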